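Which bonds change in this step, and where does its barrier stand among its like?

Let us read the groups at the reacting atoms off the reaction as drawn: `Fc1ccc([C:4](=[O:9])/[CH:5]=[C:7](/C(F)(F)F)[O:2][SiH3:3])cc1>>Fc1ccc(/[C:4]([O:9][SiH3:3])=[CH:5]/[C:7](C(F)(F)F)=[O:2])cc1`. The step drawn here, read from left to right, is a 1,5-shift of a silyl group between the two oxygens of a silyl enol ether of a 1,3-dicarbonyl compound.

In the reactant, C4 carries a benzene ring with a fluorine in the para position, and O9 is joined to C4 by a double bond, which gives this end of the molecule an aryl ketone. C5 is the next atom along the chain. It bears one hydrogen and is joined to C4 by a single bond and to C7 by a double bond. C7 carries the trifluoromethyl group and O2. O2 is joined to C7 by a single bond and also to Si3, and Si3 bears three hydrogens besides. The chain O2, C7, C5, C4, O9 is five atoms long and has one oxygen at each end. In the reactant, O9 has no bond to silicon.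

Now the changes. One bond forms, O9-Si3, and one breaks, O2-Si3. Four further bonds of the chain change their order. C4-C5 rises to a double bond, and C7-O2 rises to a double bond. O9-C4 drops to a single bond, and C5-C7 drops to a single bond. In the product, C7 bears the trifluoromethyl group and a double-bonded O2, a trifluoromethyl ketone, and C4 bears the silyloxy oxygen O9 on the new C4-C5 double bond. Neither the fluorinated ring nor the trifluoromethyl group changes its carbon, and C5 keeps its hydrogen.

Both barriers are electronic energies in the gas phase, counted from the reactant at its lowest located minimum, on geometries from B3LYP-D3(BJ)/def2-SVP. Between B3LYP-D3(BJ)/def2-SVP and ωB97M-V/def2-TZVP this step's barrier moves by -0.1 kcal/mol: from 5.8 kcal/mol to 5.7 kcal/mol. For that change the class's median is +0.1 kcal/mol over 49 steps computed alike; eight of ten lie between -0.5 kcal/mol and +0.5 kcal/mol; this step lies inside that span. The class's median move, +0.1 kcal/mol, is small: what counts on a next step of this class computed alike is the allowance: the barrier at B3LYP-D3(BJ)/def2-SVP with the median added came within 0.6 kcal/mol of the barrier at ωB97M-V/def2-TZVP in eight of ten or more of these steps. For this step the sum is 5.9 kcal/mol and the barrier at ωB97M-V/def2-TZVP 5.7 kcal/mol: 0.2 kcal/mol apart, within the allowance.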